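`COC(OC)/[N:1]=[CH:9]/[CH:5]=[N+:7]=[N-:3]`

The one bond that has to be made is N1-N3 in `COC(OC)/[N:1]=[CH:9]/[CH:5]=[N+:7]=[N-:3]>>COC(OC)[n:1]1[cH:9][cH:5][n:7][n:3]1`. The step drawn here, read from left to right, is a ring closure of an alpha-diazoimine to a 1,2,3-triazole.

On the left stands an open chain, `COC(/[N:1]=[CH:9]/[CH:5]=[N+:7]=[N-:3])OC`, with no ring in it. N1 is the imine nitrogen: it carries a carbon bearing two methoxy groups and one hydrogen, and a double bond joins it to C9. C9 and C5 each carry one hydrogen and are joined to each other by a single bond. C5 is the carbon of the diazo group, double-bonded to N7, and N7 is double-bonded to the end nitrogen N3. As drawn, N7 has a positive formal charge and N3 a negative one, and N3 has no other neighbour.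

On the right stands `COC(OC)[n:1]1[cH:9][cH:5][n:7][n:3]1`, a neutral five-membered ring of three nitrogens and two carbons. The new N1-N3 bond closes it, and the ring runs N1, C9, C5, N7, N3. No bond is broken outright. With the ring drawn in alternating bonds, N1-C9 and C5-N7 each drop to a single bond and C9-C5 gains double-bond character. The two formal charges are gone, and N1 has three neighbours: C9, N3 and the carbon with the methoxy groups.

Each reaction energy is taken between the reactant and the product, each at its lowest located minimum; the two levels differ in how the energy is computed, not in the structures: the geometries are those of B3LYP-D3(BJ)/def2-SVP; all energies are electronic energies in the gas phase. This step's reaction energy is -21.2 kcal/mol at M06-2X/def2-TZVP and -23.6 kcal/mol at ωB97M-V/def2-TZVP: a shift of -2.4 kcal/mol. Among the 92 steps counted for this class, shifts run from -2.9 kcal/mol to -1.8 kcal/mol in eight cases of ten, with a median of -2.4 kcal/mol; among those counted, this step lies inside that span. Given a further step of the class, the estimate of the reaction energy at ωB97M-V/def2-TZVP is the value at M06-2X/def2-TZVP less 2.4 kcal/mol, with a margin of 0.6 kcal/mol, that span's farthest reach from its median; the margin tells how well the one level can stand in for the other in this class, not how accurate either is. Worked on this step, -21.2 kcal/mol less 2.4 kcal/mol makes -23.6 kcal/mol: the value at ωB97M-V/def2-TZVP, to the tenth.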